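Bonds to start from, with labels taken from this drawing: `COC(=O)[C@@]1(Cl)C[C@@H:5]2[CH:8]=[CH:2][C@H:7]1[C:1](=O)[O:4]2>>O=[C:1]=[O:4].COC(=O)[C@@]1(Cl)C[CH:5]=[CH:8][CH:2]=[CH:7]1`. The step drawn here, read from left to right, is a retro-Diels-Alder loss of carbon dioxide from the bicyclic adduct of a 2-pyrone and an alkene. Two bonds have to break: C7-C1 and C5-O4. No two atoms that stand apart on the left end up newly joined on the right; the new bonding on the product side is double bonds between atoms that are already neighbours. The left side is one molecule, a bridged bicyclic lactone. C5 and C7 are its bridgeheads, and three bridges span them: the alkene C2-C8, the lactone link O4-C1, and a two-carbon bridge made of a methylene and a quaternary carbon. Each pair of bridges closes a six-membered ring. The right side is two molecules. One is carbon dioxide, built from C1, its carbonyl oxygen and O4, where O4-C1 rises to a double bond. The other is a six-membered carbocycle, a cyclohexadiene. In it, C8-C5 rises to a double bond, C7-C2 rises to a double bond, and C2-C8 drops to a single bond. C5 and C7 are stereocentres on the left and alkene carbons on the right. The quaternary ring carbon bonded to C7 carries a chlorine and the methyl ester, and it is the one stereocentre on the right. Throughout this class one molecule becomes two; the level is B3LYP-D3(BJ)/def2-SVP in the gas phase, for geometries and harmonic frequencies too; a reaction energy here is the product side's energy less the reactant side's, taken between the separate, relaxed molecules of the two sides. The correction of this step is -3.6 kcal/mol: its reaction energy is -6.2 kcal/mol in electronic energy and -9.8 kcal/mol with zero-point energy. The correction is a change in zero-point energy, the energy that every vibration keeps even at absolute zero: one molecule ends as two, so some vibrations have turned into free motion, and the product side holds less zero-point energy. Leaving the class aside and counting all 8,144 computed steps in which one molecule becomes two, none larger than 24 non-hydrogen atoms, -3.8 kcal/mol is the median correction, and from -5.0 kcal/mol to -2.4 kcal/mol lie four in five; a step of an unknown class can go by this: take 3.8 kcal/mol off its electronic reaction energy, give or take 1.4 kcal/mol. The 384 steps counted for this class have their median correction at -3.6 kcal/mol, and four in five of the corrections lie between -3.8 kcal/mol and -3.1 kcal/mol; this step lies inside that range. On a further step of the class the estimate of the reaction energy with zero-point energy is its electronic reaction energy less 3.6 kcal/mol, give or take 0.5 kcal/mol, as far as that range reaches from the median; a margin here is on the correction alone, not on the reaction energy's own accuracy. On this step the coarser rule gives -10.0 kcal/mol against -9.8 kcal/mol computed: 0.2 kcal/mol apart, inside the coarser rule's margin of 1.4 kcal/mol. With the class's median, -6.2 kcal/mol less 3.6 kcal/mol, the estimate for this step, -9.8 kcal/mol, meets the computed value to the tenth; the nearer estimate is the class's.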